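Groups first, read off `C[C:4](C)=[C:2]=O.CC[C:1]#[C:8]C>>CC[C:1]1=[C:8](C)[C:2](=O)[C:4]1(C)C`: C4 carries two methyl groups and is double-bonded to C2, the carbon that bears the oxygen, and the alkyne has an ethyl group on C1 and a methyl group on C8. The step drawn here, read from left to right, is a [2+2] cycloaddition of a ketene with an alkyne to a cyclobutenone. The left side has two molecules: the ketene `C[C:4](C)=[C:2]=O`, where C2 is the central carbon of two cumulated double bonds, and the alkyne `C[C:8]#[C:1]CC`, an internal alkyne whose two ends differ. The right side has one molecule, the cyclobutenone `CC[C:1]1=[C:8](C)[C:2](=O)[C:4]1(C)C`, a ring of four carbons. Two bonds are new on the product side: C4-C1 and C2-C8. No bond breaks as drawn. C4-C2 drops to a single bond. C8-C1 drops from a triple bond to a double bond, the one ring double bond. C2 is now the ring's carbonyl carbon, and C4 is a quaternary carbon with no hydrogen on it. The pairing drawn puts the ethyl-bearing end of the alkyne on that quaternary carbon and the methyl-bearing end on the carbonyl carbon. The level is B3LYP-D3(BJ)/def2-SVP in the gas phase, for geometries and harmonic frequencies too; in this class two molecules become one; each reaction energy is the difference between the separate, relaxed molecules of the two sides: what the product side has, less what the reactant side has. The correction of this step is +3.7 kcal/mol: its reaction energy is -45.9 kcal/mol in electronic energy and -42.2 kcal/mol with zero-point energy. The correction is a change in zero-point energy, the energy that every vibration keeps even at absolute zero: where two molecules join, part of their translation and rotation turns into new vibrations, which add to the product side's zero-point energy. Over all 22,029 computed steps in which two molecules become one, whatever their class, none larger than 28 non-hydrogen atoms, the corrections centre on a median of +4.5 kcal/mol, with four in five between +3.4 kcal/mol and +5.6 kcal/mol; for a step whose class is not counted, that gives: electronic reaction energy plus 4.5 kcal/mol, margin 1.1 kcal/mol. That margin comes from the classes counted, most of them cycloadditions, and holds less often outside them. +4.0 kcal/mol is the median correction of 76 counted steps of this one class; four in five of them lie from +3.5 kcal/mol to +5.2 kcal/mol; this step lies inside that range. For a further step of the class: add 4.0 kcal/mol to its electronic reaction energy to obtain the one with zero-point energy; margin 1.2 kcal/mol (how far that range reaches from its median); such a margin covers the correction alone and says nothing of how accurate either reaction energy is. For this step the count of molecules alone leads to -41.4 kcal/mol, the calculation to -42.2 kcal/mol: a gap of 0.8 kcal/mol, inside the count's margin of 1.1 kcal/mol. With the class's median instead, -45.9 kcal/mol plus 4.0 kcal/mol makes -41.9 kcal/mol, 0.3 kcal/mol away from the computed -42.2 kcal/mol, inside the class's margin of 1.2 kcal/mol; on this step the class's rule is the closer of the two.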